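The bonds to be made and altered carry their atom labels in the reaction `CC[C+]([CH:2]=[CH2:6])[C:1](C(F)(F)F)=[CH2:7]>>CCC1=[C:1](C(F)(F)F)[CH2:7][CH2:6][CH+:2]1`: C6-C7, C6-C2 and C1-C7. The step drawn here, read from left to right, is a 4 pi electrocyclic ring closure of a pentadienyl cation.

The reactant `[CH2:6]=[CH:2][C+](CC)[C:1](=[CH2:7])C(F)(F)F` is an open-chain cation. As drawn, its formal positive charge stands on an unlabelled carbon with three substituents: an ethyl group, a vinyl group made up of C2 and C6, and an alkenyl arm made up of C1 and C7. Read along the carbon chain, the five atoms of the cation run C6, C2, the charged carbon, C1, C7, with one double bond on each side of the charged centre. The two ends of this chain, C6 and C7, are both methylene ends and carry no substituent. C2 bears one hydrogen. C1 bears no hydrogen and carries the trifluoromethyl group. The ethyl group stands on the charged carbon, at the middle of the chain.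

The new bond is C6-C7, joining the two methylene ends. No bond breaks in this step. C6-C2 drops to a single bond, and C1-C7 drops to a single bond. The product `CCC1=[C:1](C(F)(F)F)[CH2:7][CH2:6][CH+:2]1` has a five-membered carbocycle, closed by C6-C7. In that ring, C6 and C7 are methylene groups, C2 bears its hydrogen and the formal positive charge, and C1, still holding the trifluoromethyl group, is double-bonded to the ring carbon that bears the ethyl group.

On geometries from B3LYP-D3(BJ)/def2-SVP throughout: electronic energies in the gas phase, with barriers from the reactant at its lowest located minimum. -0.2 kcal/mol: by so much this step's barrier moves from B3LYP-D3(BJ)/def2-SVP, 8.4 kcal/mol, to B3LYP-D3(BJ)/def2-TZVP, 8.2 kcal/mol. Among the 188 steps of its class computed alike the median move is 0.0 kcal/mol; between -0.8 kcal/mol and +0.4 kcal/mol lie eight of ten: this step lies inside that span. Between B3LYP-D3(BJ)/def2-SVP and B3LYP-D3(BJ)/def2-TZVP the class's median move is small, 0.0 kcal/mol: on a next step of this class computed alike it is the allowance that counts: 0.8 kcal/mol around the barrier at B3LYP-D3(BJ)/def2-SVP with the median added, as in eight of ten or more of these steps. This step's own sum, 8.4 kcal/mol, misses its barrier at B3LYP-D3(BJ)/def2-TZVP by 0.2 kcal/mol: within the allowance; taken as it is, the barrier at B3LYP-D3(BJ)/def2-SVP misses that at B3LYP-D3(BJ)/def2-TZVP by 0.2 kcal/mol; this step is one of the 188 steps counted.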